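`C1CC1[N+:3]([BH3-:4])=[CH2:8]`

Boron B4 and carbon C8 are both bonded to N3, which also bears a cyclopropyl group, in the reaction `C1CC1[N+:3]([BH3-:4])=[CH2:8]>>C1CC1[N:3]([BH2:4])[CH3:8]`. The step drawn here, read from left to right, is a hydride shift from boron to carbon in the Lewis adduct of a borane and an imine. The step starts from the Lewis adduct of the borane and the imine, and the B-N bond stays; the saddle point and the path are computed here for that adduct alone, in the gas phase. The reactant `C1CC1[N+:3]([BH3-:4])=[CH2:8]` carries a formal positive charge on N3 and a formal negative charge on B4, and its net charge is zero. B4 holds three hydrogens, H4 among them. N3 is joined to C8 by a double bond, and C8 holds two hydrogens. The product `C1CC1[N:3]([BH2:4])[CH3:8]` is an aminoborane with no formal charges. In it, B4 holds two hydrogens and is three-coordinate, and C8 is a methyl carbon with the former H4 as its third hydrogen. H4 passes from B4 to C8: the H4-C8 bond is new on the product side, and the B4-H4 bond is gone. C8-N3 drops to a single bond. One set of geometries, optimised at B3LYP-D3(BJ)/def2-SVP, serves both levels; the energies are electronic, in the gas phase; a reaction energy is the difference between the reactant and the product, each at its lowest located minimum. For this step the calculation gives a reaction energy of -29.5 kcal/mol at B3LYP-D3(BJ)/def2-SVP and of -28.4 kcal/mol at B3LYP-D3(BJ)/def2-TZVP: a shift of +1.1 kcal/mol. Among the 108 steps counted for this class, shifts run from +0.9 kcal/mol to +1.6 kcal/mol in eight cases of ten, with a median of +1.3 kcal/mol; among those counted, this step lies inside that span. For a further step in this class, add 1.3 kcal/mol to its reaction energy at B3LYP-D3(BJ)/def2-SVP to estimate the one at B3LYP-D3(BJ)/def2-TZVP, give or take 0.4 kcal/mol (how far that span reaches from its median); that margin is on the change of level alone. Worked on this step, -29.5 kcal/mol plus 1.3 kcal/mol makes -28.2 kcal/mol, against -28.4 kcal/mol at B3LYP-D3(BJ)/def2-TZVP, 0.2 kcal/mol away, inside the margin; without the median shift the two values lie 1.1 kcal/mol apart.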